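The groups at the reacting atoms can be read straight from the drawing: `O=[C:1]([CH:5]=[N+:3]=[N-:6])[CH2:2]Oc1ccccc1>>[N:6]#[N:3].O=[C:1]=[CH:5][CH2:2]Oc1ccccc1`. The step drawn here, read from left to right, is a Wolff rearrangement.

The left side is one molecule, a diazo ketone. C1 is the carbonyl carbon, bonded to its oxygen and to two carbon neighbours, C2 and C5. C2 is a methylene carbon that carries a phenoxy group through the ether oxygen. C5 carries one hydrogen and the diazo group, which is attached through N3. N3 holds the formal plus charge, and N6, at the end of the chain, holds the formal minus charge. The right side has two separate molecules. One is dinitrogen, made of N3 and N6 and free of formal charges. The other is a ketene whose chain runs from the oxygen through C1 and C5 to C2, which bears the phenoxy group. The new bond is C2-C5: C2 leaves C1 and passes to C5. C2-C1 breaks, and C5-N3 breaks as well, which frees the two nitrogen atoms as one molecule. C1-C5 rises to a double bond, and N3-N6, drawn double on the left, is triple on the right.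

All energies are electronic energies in the gas phase; one set of geometries, optimised at B3LYP-D3(BJ)/def2-SVP, serves both levels; a reaction energy is the difference between the separate, relaxed molecules of the two sides. At B3LYP/def2-SVP this step's reaction energy is -25.0 kcal/mol; at B3LYP-D3(BJ)/def2-SVP it is -21.8 kcal/mol; the shift is +3.2 kcal/mol. In this class, with 110 steps counted, the same change of level shifts the reaction energy by +3.0 kcal/mol in the median, by +2.1 kcal/mol to +3.8 kcal/mol in eight of ten; among those counted, this step lies inside that span. With a further step of this class in hand, add 3.0 kcal/mol to its reaction energy at B3LYP/def2-SVP to estimate the one at B3LYP-D3(BJ)/def2-SVP, allowing 0.9 kcal/mol (how far the span above reaches from its median); it is the shift's spread that the margin measures: how near either level comes to the true value is another matter. For this step the rule yields -25.0 kcal/mol plus 3.0 kcal/mol, that is -22.0 kcal/mol; the calculation at B3LYP-D3(BJ)/def2-SVP has -21.8 kcal/mol; the difference, 0.2 kcal/mol, is inside the margin. This step's reaction energy is better taken from ωB97M-V/def2-TZVP, which on the same geometries gives -33.1 kcal/mol.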